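What can be read off the drawings alone? One partner is `[CH2:1]=[CH:6]N`, an alkene whose carbon C6 bears an amino group and whose other end, C1, is a bare methylene. The other partner is `C=N[C:8](=[CH2:7])[CH3:5]`. Its carbon C8 carries three things: the methylene C7 through a double bond, the methyl carbon C5 with the hydrogen H5, and the nitrogen of an imine group. The product is `C=NC(=C)CC(C)N`.

Which bonds must change? C1-H5 forms and C6-C7 forms, while C5-H5 breaks. In the drawings C8-C5 rises to a double bond. C7-C8 drops to a single bond, and C6-C1 drops to a single bond as well. At the transition state the reacting atoms make a ring of six.

What would one say with nothing but these drawings? The forecaster reasoned that the amino group on C6 pushes electron density toward C1, so that C1 should take up H5 readily. It thought that the imine group on C8 draws density out of the allyl part, so that C7 should be a weak partner for C6. The forecaster concluded that C5-H5 would change before C6-C7. It expected no intermediate and no hidden second phase, so the path should run in one stage. To the forecaster the transition state should be central, since the hydrogen would be far across while the carbon-carbon bond would still be closing. For the height, the forecaster judged a hydrogen shift between carbons in a cyclic arrangement to be costly, and it thought that the gain from the amino group would be partly cancelled by the imine group.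

Before any number can be trusted, its meaning has to be fixed. For the energies, the level is B3LYP-D3(BJ)/def2-SVP in the gas phase and the energies are given in electronic energy, unless something else is named; a barrier is counted from the complex of the two partners. For the bonds, charges are IAO charges and bond orders are Wiberg bond orders in the IAO basis.

Where do the three bonds stand near the reactant end of the path? In the calculation, at 3% of the stretch of the path in which the bonds change the electronic energy at B3LYP-D3(BJ)/def2-SVP in the gas phase is 16.1 kcal/mol above the complex of the two partners, with C1-H5 at 1.93 Å (bond order 0.06), C6-C7 at 2.59 Å (0.05), C5-H5 at 1.11 Å (0.88).

The next thing to know is how matters look on the product side, where H5 has to be sought beside C1 and the gap from C6 to C7 is the distance to watch. There, at 74% of that stretch the energy is 20.8 kcal/mol, with C1-H5 at 1.10 Å (bond order 0.88), C6-C7 at 2.03 Å (0.73), C5-H5 at 1.91 Å (0.06).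

Is there more than one phase between these points? The blind forecast that the path would run in one stage holds: the path has a single stage.

Where on this stretch is the top? The computed path says that the transition state lies at 36% of the stretch of the path in which the bonds change. On its character, the blind forecast that the transition state would be central holds: judged by how far the bond changes have come, the transition state is central.

Now the sequence of the hydrogen transfer and the carbon-carbon bond. The forecast that C5-H5 would change before C6-C7 along the path has the numbers leaning in its favour: the bond orders on the product side put C5-H5 ahead, though the lead is not wide enough on every measure for a firm call.

How high is the top? The path's own summit corresponds to a barrier in electronic energy above the complex of the two partners at B3LYP-D3(BJ)/def2-SVP in the gas phase that comes to 36.8 kcal/mol. A sceptic asks for a second opinion on the same geometry, and a single-point energy supplies a barrier in electronic energy above the complex of the two partners at ωB97M-V/def2-TZVP//B3LYP-D3(BJ)/def2-SVP in the gas phase that comes to 44.1 kcal/mol. As to the height, the blind forecast of 30.0 kcal/mol for the barrier in electronic energy above the complex of the two partners at B3LYP-D3(BJ)/def2-SVP in the gas phase lies 6.8 kcal/mol under the calculated value.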